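In `CC(C)(C)[C:8](=O)[C:1]1(C)[CH:2]=[CH:9][CH:7]=[CH:5]1>>CC(C)(C)[C:8](=O)[C@@H:2]1[C:1](C)=[CH:5][CH:7]=[CH:9]1` the forecaster pictured the carbonyl carbon C8 stepping from C1 to the neighbouring ring carbon C2. The step drawn here, read from left to right, is a [1,5]-sigmatropic shift of an acyl group around a cyclopentadiene ring. The drawing itself settles the bookkeeping. In the reactant, C1 is a saturated ring carbon that bears the methyl group and the acyl group, and C8 carries the oxygen and the tert-butyl group. The ring has five carbons, and C2-C9 and C7-C5 are drawn double. In the product, C2 bears the acyl group and one hydrogen, while the methyl group stays on C1. C8-C1 breaks and C8-C2 forms in the same step. C2-C9 and C7-C5 drop to single bonds, while C1-C5 and C9-C7 rise to double bonds.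

The forecaster reasoned that an acyl group should migrate with ease. It argued that the carbonyl carbon could engage the ring pi system through its vacant orbital in a bridged transition state. The forecaster judged such a migration easier than that of a simple alkyl group. The forecaster expected the reactant to pay a penalty for holding the methyl and acyl groups on one saturated carbon. It expected the product to lie lower in energy, with the acyl group on a carbon bearing only hydrogen. That release of energy should push the transition state toward the reactant side. The forecaster inferred its barrier from the ease of acyl migration and this release of energy. The forecaster reasoned that a shift of this kind should still have two partial bonds of similar length. Both should be long in a bridged migration, and the breaking one should be the shorter. The forecaster concluded that the release of energy and the shorter breaking bond should make the transition state early.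

What does the path look like? The path has a single stage. The saddle point between the two ends has a single imaginary frequency of 521i cm-1. Of the stretching of the two forming and breaking bonds in the imaginary mode, C8-C2 makes up 51%.

How long are the two partial bonds? The optimised reactant begins with a C8-C1 distance of 1.57 Å at the reactant end of the path. At the saddle point the same contact stands at a C8-C1 distance of 1.94 Å at the transition state. The forecast of 2.12 Å for C8-C1 is 0.18 Å longer than the calculated value. The path closes with a C8-C2 distance of 1.54 Å at the product end of the path. The new bond, seen at the saddle point, has a C8-C2 distance of 1.94 Å at the transition state. The forecast of 2.20 Å for C8-C2 is 0.26 Å longer than the calculated value. C8-C2 at the transition state, 1.94 Å, and C8-C1, 1.94 Å, are about the same.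

How high is the climb, and what does the step release? The setting, unless another is named: electronic energy, ωB97M-V/def2-TZVP//B3LYP-D3(BJ)/def2-SVP, the gas phase, with a barrier measured from the minimum at the reactant end of the path. The overall change comes to a reaction energy of -4.2 kcal/mol at ωB97M-V/def2-TZVP//B3LYP-D3(BJ)/def2-SVP in the gas phase, in electronic energy, between the minima at the two ends of the path. The climb itself comes out as a barrier of 26.7 kcal/mol at ωB97M-V/def2-TZVP//B3LYP-D3(BJ)/def2-SVP in the gas phase, in electronic energy, above the minimum at the reactant end of the path. The blind forecast of 24.0 kcal/mol for the barrier in electronic energy above the minimum at the reactant end of the path at ωB97M-V/def2-TZVP//B3LYP-D3(BJ)/def2-SVP in the gas phase lies 2.7 kcal/mol under the calculated value.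

Where does the charge stand along the way? By bond order is meant the Wiberg bond order in the IAO basis, by charge the IAO charge, at B3LYP-D3(BJ)/def2-SVP. The migrating carbon appears in the calculation as C8 with a charge of 0.37 e at the reactant end of the path, and then as C8 with a charge of 0.37 e at the transition state. The ring carbon that starts with the acyl group appears as C1 with a charge of -0.02 e at the reactant end of the path, and then as C1 with a charge of 0.01 e at the transition state. Its neighbour that receives the group appears as C2 with a charge of -0.14 e at the reactant end of the path, and then as C2 with a charge of -0.15 e at the transition state.

How far have the bonds come at the saddle point? The two partial bonds carry a bond order of 0.43 for C8-C2 and a bond order of 0.42 for C8-C1. Around the ring, the computed structure has a bond order of 1.30 for C1-C5 and a bond order of 1.42 for C9-C7. Beside these come a bond order of 1.36 for C2-C9 and a bond order of 1.45 for C7-C5. C8-C2 has covered 44% of the way to its product bond order. C8-C1 has covered 54% of the way to its product bond order. On average the two forming and breaking bonds stand at 49% of their change in bond order, with a synchronicity of 0.89 at the transition state. The blind forecast that the transition state would be early does not hold: this is a central transition state.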